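Two bonds have to be made in `C/[N+:2]([CH2-:1])=[CH:9]\C.C[C:8](CC#N)=[CH2:4]>>C[N:2]1[CH2:1][CH2:4][C@:8](C)(CC#N)[C@@H:9]1C`: C9-C8 and C1-C4. No bond breaks outright. C9-N2 drops to a single bond, and C8-C4 drops to a single bond. The step drawn here, read from left to right, is a 1,3-dipolar cycloaddition of an azomethine ylide to an alkene.

Let us read the two partners slowly on the board. In `[CH2-:1]/[N+:2](C)=[CH:9]/C`, C1 is a methylene end with the formal negative charge. N2 carries the formal positive charge and a methyl group, and it is joined to C1 and to C9. C9 has a double bond to N2 and carries a methyl group and one hydrogen. In `[CH2:4]=[C:8](C)CC#N`, C4 is the terminal methylene of the alkene. C8 is its other end, and it carries a methyl group and a methylene that holds the cyano group.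

Now the other side of the arrow. In `C[C@@H:9]1[N:2](C)[CH2:1][CH2:4][C@:8]1(C)CC#N` we count a five-membered ring: N2 is bonded to C1 and C9, C1 to C4, C4 to C8, and C8 to C9. The formal charges are gone, and C8 now has four carbon neighbours. The transition state in the calculation is exo, with methyl as the reference group on the alkene, and its reacting atoms form a ring of five atoms.

For the energies we take the setting, unless another is named: electronic energy, B3LYP-D3(BJ)/def2-SVP, the gas phase, with a barrier measured from the complex of the two partners. Bond orders are Wiberg bond orders in the IAO basis and charges are IAO charges.

We walk the path from the reactant end. Our eyes stay on C9-C8 and C1-C4: at 26% of the stretch of the path in which the bonds change, the electronic energy at B3LYP-D3(BJ)/def2-SVP in the gas phase is 1.8 kcal/mol above the complex of the two partners, with C9-C8 at 2.62 Å (bond order 0.19), C1-C4 at 2.47 Å (0.25). Where does the transition state lie? 27% of the stretch of the path in which the bonds change lies before the transition state. How high is the barrier? The calculation gives a 1.8 kcal/mol barrier at B3LYP-D3(BJ)/def2-SVP in the gas phase, in electronic energy, above the complex of the two partners, and beside it stands a 3.3 kcal/mol barrier at ωB97M-V/def2-TZVP//B3LYP-D3(BJ)/def2-SVP in the gas phase, in electronic energy, above the complex of the two partners. How far have the two forming bonds come at the transition state? The two forming bonds have made 20% of their change in bond order at the transition state, on average: by that measure (under 40% early, over 60% late) it is early; where it lies on the way, in per cent of the stretch, is another measure. The path runs in one stage.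

We go on along the path and look again at the atoms C9, C8, C1 and C4. For these two pairs the calculation has this point: at 99% of the stretch of the path in which the bonds change, the electronic energy at B3LYP-D3(BJ)/def2-SVP in the gas phase is 46.4 kcal/mol below the complex of the two partners, with C9-C8 at 1.80 Å (bond order 0.85), C1-C4 at 1.57 Å (0.97). At 99% of that stretch the path is not yet at its end: the energy there lies 9.9 kcal/mol above the minimum at the product end of the path. The calculation gives a reaction energy of -56.3 kcal/mol at B3LYP-D3(BJ)/def2-SVP in the gas phase, in electronic energy, between the minima at the two ends of the path. For steps much like this one the more reliable ωB97M-V/def2-TZVP puts the reaction energy about 8 kcal/mol lower than B3LYP-D3(BJ)/def2-SVP does, which would make it about -64 kcal/mol for this step.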